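`COC(=O)[N-:7][N+:1](C)=[CH2:8].CC(C)[C:4]#[CH:3]`

One group is changed and nothing else: the substituent on C4 of the alkyne is isopropyl in one member and methoxymethyl in the other. A sceptic reads the drawing prior to any number. The isopropyl member is `COC(=O)[N-:7][N+:1](C)=[CH2:8].CC(C)[C:4]#[CH:3]>>COC(=O)[N:7]1[N:1](C)[CH2:8][C:4](C(C)C)=[CH:3]1`. The methoxymethyl member keeps `[CH2:8]=[N+:1](C)[N-:7]C(=O)OC` and brings `[CH:3]#[C:4]COC` as its alkyne. What has to happen in each? Two bonds form, C8-C4 and N7-C3. C8-N1 drops to a single bond, and C4-C3, drawn triple in the alkyne, is drawn double in the product. The isopropyl product, `COC(=O)N1C=C(C(C)C)CN1C`, holds a five-membered ring, and the methoxymethyl product, `COCC1=CN(C(=O)OC)N(C)C1`, holds the same ring.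

Where does the change sit? The varied group hangs directly on C4, an atom that gains a bond. C3, its neighbour, carries a hydrogen and gains the other new bond. Three things have to be known. Does the barrier differ between the members at all? If it does, does a difference show at the transition state in C8-C4, in N7-C3, or in neither? And does the end of the step differ too?

A barrier means nothing until its convention is stated. Unless something else is named, an energy here is an electronic energy at ωB97M-V/def2-TZVP on geometries from B3LYP-D3(BJ)/def2-SVP in the gas phase and a barrier is counted from the separated molecules. With that fixed, the two members can be set side by side: from the methoxymethyl member to the isopropyl member the barrier in electronic energy above the separated molecules at ωB97M-V/def2-TZVP//B3LYP-D3(BJ)/def2-SVP in the gas phase goes up by 3.0 kcal/mol, from 4.9 kcal/mol to 7.9 kcal/mol.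

A difference in height says nothing yet about structure, and the saddle points have to be inspected. To ask how far a bond has come, the measure must be named: the bond orders are of Wiberg's kind, in the IAO basis, at B3LYP-D3(BJ)/def2-SVP. Where on the path does each transition state stand? The transition state is early in both members.

Then the bonds, one at a time. C8-C4 is the bond at the carbon that carries the varied group, and it is the one to inspect; then comes N7-C3, at the neighbouring carbon. How long is each, and what share of its change in bond order has each made, member against member? The two members are about the same in the C8-C4 distance, the N7-C3 distance, the share of its change in bond order that C8-C4 has made and the share of its change in bond order that N7-C3 has made, all at the transition state. Inside the methoxymethyl member, how do the two new bonds stand against each other? At the transition state of the methoxymethyl member, C8-C4 and N7-C3 are about equally far along.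

The third question concerns the end of the path. Where does each step finish, relative to its separated reactants? The reaction energy in electronic energy between the separate, relaxed molecules of the two sides at ωB97M-V/def2-TZVP//B3LYP-D3(BJ)/def2-SVP in the gas phase for the isopropyl member, -66.3 kcal/mol, is higher than that for the methoxymethyl member, -69.0 kcal/mol.

A careful reader still has to ask how much of the difference in barrier rests on the method chosen for the energies. The barrier in electronic energy above the separated molecules at B3LYP-D3(BJ)/def2-SVP in the gas phase for the isopropyl member, 2.8 kcal/mol, is higher than that for the methoxymethyl member, -0.6 kcal/mol.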